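`C/[N:1]=[CH:4]/C[NH:9][C:2]#N`

Four atoms, N1, C2, N9 and C4, make up the ring in which the bonds change at the saddle point of this step: `C/[N:1]=[CH:4]/C[NH:9][C:2]#N>>C[N:1]([C:2]#N)[C@H:4]1C[NH:9]1`. In the reactant, N1 carries a methyl group and is doubly bonded to C4. C4 is joined to a methylene carbon, which is bonded to N9, and N9 holds the cyano group through C2. In the product, the cyano group is bonded to N1 through C2, beside the methyl group and C4, while C4, the methylene carbon and N9 are closed into a three-membered ring. Reading the two sides against each other, N9-C4 forms, N1-C2 forms, N9-C2 breaks and C4-N1 drops to a single bond.

The saddle point and the minima on both sides were optimised at B3LYP-D3(BJ)/def2-SVP in the gas phase, and each other level below is a single point on those structures. How high is the barrier of this step at each level? What reaction energy does each level give for the two ends of the path? And how far does each barrier stand from the one at the level of the optimisation?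

Unless something else is named, an energy here is an electronic energy at B3LYP-D3(BJ)/def2-SVP in the gas phase, and a barrier is counted from the minimum at the reactant end of the path. For the passage of the cyano group from N9 to N1, the level of the optimisation gives a 74.0 kcal/mol barrier in electronic energy above the minimum at the reactant end of the path at B3LYP-D3(BJ)/def2-SVP in the gas phase. The first single point on those structures comes to a 75.3 kcal/mol barrier in electronic energy above the minimum at the reactant end of the path at B3LYP/def2-SVP//B3LYP-D3(BJ)/def2-SVP in the gas phase. The second single point comes to a 74.0 kcal/mol barrier in electronic energy above the minimum at the reactant end of the path at ωB97M-V/def2-TZVP//B3LYP-D3(BJ)/def2-SVP in the gas phase.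

Now the two ends of the path. Between the reactant and the product with its three-membered ring, the level of the optimisation places a reaction energy in electronic energy between the minima at the two ends of the path at B3LYP-D3(BJ)/def2-SVP in the gas phase that comes to 17.1 kcal/mol. The first single point gives a reaction energy in electronic energy between the minima at the two ends of the path at B3LYP/def2-SVP//B3LYP-D3(BJ)/def2-SVP in the gas phase that comes to 17.9 kcal/mol. The second gives a reaction energy in electronic energy between the minima at the two ends of the path at ωB97M-V/def2-TZVP//B3LYP-D3(BJ)/def2-SVP in the gas phase that comes to 15.4 kcal/mol.

That leaves the distance of each barrier from the level of the optimisation. Set against B3LYP-D3(BJ)/def2-SVP, B3LYP/def2-SVP//B3LYP-D3(BJ)/def2-SVP raises the barrier, counted from the minimum at the reactant end of the path, by 1.3 kcal/mol, both in electronic energy in the gas phase. Set against B3LYP-D3(BJ)/def2-SVP, ωB97M-V/def2-TZVP//B3LYP-D3(BJ)/def2-SVP moves the barrier, counted from the minimum at the reactant end of the path, by 0.0 kcal/mol, which counts as about the same, both in electronic energy in the gas phase.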